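Problem: for `C=C(C)[CH:5]([OH:3])[O:1][CH:6](C)C>>C=C(C)[CH:5]=[O:1].C[CH:6](C)[OH:3]`, how high is the barrier above the reactant, and how long are C6-O3, C6-O1 and O3-C5 at the transition state? Give the answer in the following convention. The RGD1 data set reports no path followed from this saddle point at a DFT level; it assigned the saddle point to this reaction with a trained classifier. The saddle point and the energies are the set's: electronic energies at B3LYP-D3/TZVP in the gas phase, each side as the set optimised it, each molecule on its own. Ours, at B3LYP-D3(BJ)/def2-SVP on the set's geometries, are the bond orders (Wiberg, IAO basis) and the IAO charges.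

Solution. Read the structures. In the reactant `C=C(C)[CH:5]([OH:3])[O:1][CH:6](C)C`, C5 carries the hydroxyl oxygen O3 and the ether oxygen O1, and O1 carries the isopropyl carbon C6. In the products, C5 and O1 make up the aldehyde group of `C=C(C)[CH:5]=[O:1]`, and C6 is bonded to O3 in `C[CH:6](C)[OH:3]`. So C6-O3 forms, C6-O1 breaks, O3-C5 breaks, and C5-O1 rises to a double bond. O3 has its hydrogen on both sides, which means the isopropyl group changes oxygen, and no hydrogen does. The reacting atoms C6, O3, C5 and O1 form a ring of four atoms at the transition state.

What are the distances in that ring? The optimised saddle point has 2.20 Å for C6-O3 and 2.38 Å for C6-O1 and 1.56 Å for O3-C5 at the transition state. How do the two contacts of C6 compare? C6-O3 at the transition state, 2.20 Å, is shorter than C6-O1, 2.38 Å. How far has each changing bond come? In shares of bond order, C6-O1 stands at 72% of its change in bond order at the transition state, C6-O3 stands at 34% of its change in bond order, and O3-C5 stands at 26% of its change in bond order. Where does that place the saddle point? On average, by the calculation, the saddle point is central.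

How high is the climb? The calculation gives a 66.3 kcal/mol barrier above the reactant. Across the two sides it finds a 3.2 kcal/mol reaction energy. The way back has a 63.1 kcal/mol reverse barrier above the separate products.

The answer: a barrier of 66.3 kcal/mol above the reactant at B3LYP-D3/TZVP; C6-O3 at 2.20 Å and C6-O1 at 2.38 Å and O3-C5 at 1.56 Å at the transition state.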